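In `O=[C:4](O)[CH:2](O)[CH2:3]O>>O/[CH:3]=[CH:2]\O.O=[CH:4]O`, the bond C4-H3 has to be made, and the bonds C3-H3 and C2-C4 have to be broken. The class of this step gathers steps that start from one molecule, drawn from two public data sets and recomputed alike, in each of which, as here, a carbon-hydrogen bond forms, a carbon-carbon bond breaks, a carbon-hydrogen bond breaks and a carbon-carbon single bond becomes a double bond. For the class it counts which bonds change and which of them share an atom, nothing else in the molecule; no member has more than 10 non-hydrogen atoms.

What does the starting molecule carry at these atoms? It is glyceric acid, a chain of three carbons. C4 is the carboxylic acid carbon, with a double bond to one oxygen and a single bond to a hydroxyl group. C2 is the middle carbon and bears a hydroxyl group and one hydrogen. C3 is the end carbon and bears a hydroxyl group, the hydrogen H3 and one further hydrogen.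

Where does H3 go? It passes from C3 to C4, two atoms with no bond between them in the reactant; C2 links them. At the saddle point the reacting atoms C2, C3, C4 and H3 form a ring of four atoms.

What is new in the products? One molecule has become two. C2-C3 rises to a double bond: the two-carbon product is an enediol, each of its carbons bearing one hydroxyl group and one hydrogen, with the two hydroxyl groups drawn on the same side of the double bond. C4 now bears the former H3 where it bore C2, which makes the one-carbon product formic acid.

Barriers from the minimum at the reactant end of the path, in electronic energy, in the gas phase, on geometries optimised at B3LYP-D3(BJ)/def2-SVP. At B3LYP/def2-SVP this step's barrier is 73.4 kcal/mol, at B3LYP-D3(BJ)/def2-SVP 73.0 kcal/mol: a move by -0.4 kcal/mol. Eight of ten of the 309 steps of its class computed alike show a move between -0.6 kcal/mol and +0.3 kcal/mol, with a median of -0.2 kcal/mol: this step lies inside that span. Between B3LYP/def2-SVP and B3LYP-D3(BJ)/def2-SVP the class's median move is small, -0.2 kcal/mol: on a next step of this class computed alike it is the allowance that counts: 0.5 kcal/mol around the barrier at B3LYP/def2-SVP with the median added, as in eight of ten or more of these steps. This step itself: 73.4 kcal/mol at B3LYP/def2-SVP against 73.0 kcal/mol at B3LYP-D3(BJ)/def2-SVP, 0.4 kcal/mol apart; with the median added 73.2 kcal/mol, 0.2 kcal/mol apart: within the allowance. This step is one of the 309 steps counted.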